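`C[C@@H:3]([CH3:1])[O:4][C:8](C(F)(F)F)=[O:2]`

The groups around the reacting atoms can be read straight off the drawing. On the alcohol side of the ester stands a secondary carbon, C3, which carries one hydrogen, an unlabelled methyl group, a second methyl group whose carbon is labelled C1, and the ester oxygen O4. On the acid side, O4 is joined to the carbonyl carbon C8, which holds the carbonyl oxygen O2 and a trifluoromethyl group. The two methyl groups on C3 are alike as drawn; the label simply marks the one that takes part. The whole reaction is `C[C@@H:3]([CH3:1])[O:4][C:8](C(F)(F)F)=[O:2]>>C[CH:3]=[CH2:1].FC(F)(F)[C:8](=[O:4])[OH:2]`. The starting material, `CC(C)OC(=O)C(F)(F)F`, is isopropyl trifluoroacetate, a single molecule, and it ends as two: propene, `C=CC`, and trifluoroacetic acid, `O=C(O)C(F)(F)F`. As drawn, from left to right, this step is an ester pyrolysis (syn elimination of an acid from a carboxylic or carbonic ester).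

Now the bookkeeping, atom by atom. Start with H1, one of the three hydrogens on the C1 methyl group. It is the only hydrogen that moves, and it goes from carbon to the carbonyl oxygen of the same molecule: the H1-C1 bond breaks and the H1-O2 bond forms. At the other end of the alcohol part, the C3-O4 bond breaks, and the carbon skeleton comes away from the acid part. The C1-C3 bond rises to a double bond, which makes the alkene. In the propene, C1 is the methylene end, and C3 is the carbon that keeps its hydrogen and the unlabelled methyl group.

On the acid side the two oxygens trade roles. O4, the ester oxygen in the starting material, stays on C8, and the O4-C8 bond rises to a double bond. The C8-O2 bond, double in the ester, drops to a single bond, and O2 becomes the hydroxyl oxygen of the acid. The trifluoromethyl group stays on C8 from start to finish, and none of its own bonds changes.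

That makes one bond formed, two broken and three changed in order. At the saddle point the reacting atoms H1, O2, C8, O4, C3 and C1 form a ring of six atoms.

Counted from the minimum at the reactant end of the path, the energies are electronic, at B3LYP-D3(BJ)/def2-SVP in the gas phase; how far a bond has come is measured by the share made of its change in Wiberg bond order from end to end of the path. 41.4 kcal/mol up to the saddle point, +14.2 kcal/mol from end to end of the path. The saddle point has H1-O2 at 1.37 Å (bond order 0.31), H1-C1 at 1.27 Å (bond order 0.52) and C3-O4 at 2.17 Å (bond order 0.25). At the saddle point the three forming and breaking bonds have come 53% of their way on the mean; its class, 217 steps computed alike, has a median of 53%, with eight of ten from 50% to 55%: this step lies inside that span. Of these steps the half with a reaction energy of +8.8 kcal/mol or under has its saddle points at a median of 52%, the other half at 53%: within a point of each other: in this class the two halves do not part; this step is of the more uphill half. Three classes, computed alike and ordered by their median reaction energies, each with that median and, behind it, the median of how far the bonds have come at its saddle points: a Diels-Alder reaction with an alkyne as the dienophile, 78 steps: -54.9 kcal/mol, 29%; a hetero-Diels-Alder reaction of a heterodiene with an alkene, 153 steps: -28.7 kcal/mol, 36%; this step's class, 217 steps: +8.8 kcal/mol, 53%. On a next step of this step's class allow for 3 points to either side of the class's median: eight of ten or more of its steps lie within that.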